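`C[C:6](=[CH2:5])[C:3](F)=[CH2:2].C[CH:4]=[O:7]>>C[C:6]1=[C:3](F)[CH2:2][C@H:4](C)[O:7][CH2:5]1`

`C[C:6](=[CH2:5])[C:3](F)=[CH2:2].FC(F)(F)[CH:4]=[O:7]>>C[C:6]1=[C:3](F)[CH2:2][C@H:4](C(F)(F)F)[O:7][CH2:5]1`

As drawn, from left to right, either reaction is a hetero-Diels-Alder reaction of a diene with a heterodienophile.

What stays the same in both reactions is the diene. Its four-carbon chain runs C2, C3, C6, C5, with one double bond between C2 and C3 and another between C5 and C6. C3 carries a fluorine, C6 carries a methyl group, and C2 and C5 are bare methylene ends. The partner is an aldehyde in each case, with C4 as the carbonyl carbon, doubly bonded to O7. In both reactions two new bonds form, C2-C4 and C5-O7, and no bond breaks outright. C3-C6 rises to a double bond. C2-C3 drops to a single bond, C6-C5 drops to a single bond, and C4-O7 drops to a single bond.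

The one group that is changed stands on C4: a methyl group in the methyl member, a trifluoromethyl group in the trifluoromethyl member. C4 gains a bond, and the group sits directly on it. Each product is a six-membered ring of C2, C3, C6, C5, O7 and C4, with one oxygen and one double bond, between C3 and C6. The fluorine stays on C3 and the methyl group on C6. C4 now carries one hydrogen and the changed group, and is drawn as a stereocentre.

All barriers here are electronic energies from one level, B3LYP-D3(BJ)/def2-SVP; each structure is the one optimised in the gas phase, and the solvent model is laid on it by a single point; either member's barrier starts from the separated molecules; at 1.0 kcal/mol or less a gap counts as too close to call.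

In the gas phase, the methyl member has a barrier of 20.3 kcal/mol and the trifluoromethyl member one of 9.2 kcal/mol: the trifluoromethyl member has the lower one, by 11.1 kcal/mol.

The methyl member comes to a barrier of 21.7 kcal/mol in a conductor-like polarizable continuum model of acetonitrile, the trifluoromethyl member to one of 8.6 kcal/mol, a gap of 13.1 kcal/mol with the trifluoromethyl member as the lower.

Set against the gas phase, the conductor-like model of acetonitrile moves the methyl member's barrier by +1.4 kcal/mol and the trifluoromethyl member's by -0.6 kcal/mol; the gap between the two, counted as the trifluoromethyl member's barrier less the methyl member's, changes from -11.1 kcal/mol to -13.1 kcal/mol, by 2.0 kcal/mol.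

Taking the counted pairs of the class together, 501 pairs of 513 reactions, the median size of a barrier's move is 0.9 kcal/mol, that of a gap's move 0.6 kcal/mol; 1.3 kcal/mol or less holds for eight of ten gaps; of the 350 pairs whose gap is called in the gas phase, the order is kept in the conductor-like model of acetonitrile by 322, turned round by none and too close to call for 28; this pair is one of those counted.

Turning to a further pair of the class, the gap in the conductor-like model of acetonitrile is usually found within 1.3 kcal/mol of the gap in the gas phase; a single barrier moves further, though by less than twice as much: 0.9 kcal/mol in the median against 0.6 kcal/mol; none of these numbers says how accurate the continuum model is.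

For this pair the gap's move is 2.0 kcal/mol: beyond the 1.3 kcal/mol of eight in ten; the pair's order holds: the trifluoromethyl member has the lower barrier in the gas phase and in the conductor-like model of acetonitrile.

How often such an estimate holds was counted on some computed cases of the class; for further cases it may hold less often.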